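What does the one molecule on the left of `[H]/N=[C:2](\C)[C@H:6](N)[CH2:8][NH2:9]>>N[CH:6]=[CH2:8].[H]/N=[C:2](\C)[NH2:9]` become, and which bonds change between which labelled atoms?

The steps classed with this one are steps that start from one molecule, taken from two public data sets and computed anew; they share one pattern of bonds with it: a carbon-nitrogen bond forms, a carbon-carbon bond breaks, a carbon-nitrogen bond breaks and a carbon-carbon single bond becomes a double bond. Of a structure only the changing bonds, and which of them have an atom in common, decide on membership; 10 non-hydrogen atoms is the largest member's size.

As drawn, C2 is an imine carbon: it bears the imine nitrogen, a methyl group and C6. C6, the stereocentre of `[H]/N=[C:2](\C)[C@H:6](N)[CH2:8][NH2:9]`, bears one hydrogen and an amino group, and it is joined to C2 and to the methylene carbon C8. C8 carries the primary amino nitrogen N9, which lies two bonds from C6 and three bonds from C2. The four reacting atoms are the chain C2, C6, C8, N9, with the imine carbon at one end and the amino nitrogen at the other.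

In the step, C2-N9 forms, C6-C2 breaks, C8-N9 breaks, and C6-C8 rises to a double bond. At the saddle point, these reacting atoms form a ring of four atoms. The one molecule gives two products. In the amidine `[H]/N=[C:2](\C)[NH2:9]`, N9 is now an amino group on C2, next to the imine nitrogen and the methyl group. In the enamine `[CH2:8]=[CH:6]N`, the new double bond joins C6, which keeps its amino group, to the methylene end C8.

Measured from the minimum at the reactant end of the path, the two barriers share one level, B3LYP-D3(BJ)/def2-SVP in the gas phase, which also gave geometries and harmonic frequencies; in this class one molecule passes through the saddle point. No vibration is ever at rest; what all of them keep at absolute zero is the zero-point energy, and its change enters the barrier. In electronic energy the barrier is 71.0 kcal/mol, with zero-point energy 68.5 kcal/mol: this step's correction comes to -2.5 kcal/mol. 387 steps of the class are counted: their median correction is -2.6 kcal/mol, and four of five run from -3.4 kcal/mol to -1.6 kcal/mol; this step's correction lies inside that range. With 2.6 kcal/mol taken off, the electronic barrier met the barrier with zero-point energy within 1.0 kcal/mol in at least four of five counted steps; the same serves for a further step of the class. The rule's answer for this step is 68.4 kcal/mol, the calculated barrier 68.5 kcal/mol; they part by 0.1 kcal/mol: inside the margin.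

How often such an estimate holds was counted on some computed cases of the class; for further cases it may hold less often.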